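A: Two bonds have to be made in `c1ccc([C:9](COC/[CH:3]=[CH:2]/[CH:7]=[CH2:6])=[CH2:1])nc1>>c1ccc([C@@:9]23COC[C@@H:3]2[CH:2]=[CH:7][CH2:6][CH2:1]3)nc1`: C6-C1 and C3-C9. No bond breaks outright. C1-C9 drops to a single bond, C2-C3 drops to a single bond, C6-C7 drops to a single bond, and C7-C2 rises to a double bond.

B: Where do those atoms stand in the open chain?

A: C6 is the methylene end of the chain, C7 and C2 are its two inner carbons, and C3 carries a methylene bound to the ether oxygen. C3, C2, C7 and C6 are the diene. C9 bears a six-membered ring with one nitrogen, attached through the ring carbon next to that nitrogen, a methylene bound to that same ether oxygen, and the double bond to C1, which is a methylene end.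

B: So the diene and the alkene belong to one molecule?

A: Yes. The tether from C3 to C9 has three atoms: a methylene, the oxygen and a second methylene.

B: What does the product look like as drawn?

A: It has a five-membered ring holding the oxygen and a six-membered carbon ring, and the two rings share one bond. That shared bond is C3-C9. C6-C1 closes the carbon ring, and C7-C2 is the one alkene of the product.

B: And what becomes of C9?

A: C9 ends with four carbon neighbours: the carbon of the nitrogen ring, the tether methylene, C3 and C1. C3 keeps one hydrogen. The nitrogen ring carries no label, and none of its bonds is among those that change.

B: How high is the barrier for this ring closure?

A: Each number in a solvent rests on single points at the gas-phase geometries, in electronic energy at B3LYP-D3(BJ)/def2-SVP, and is set against the gas phase; the barrier is counted from the minimum at the reactant end of the path; up to 0.5 kcal/mol counts as about the same. The calculation gives this step a barrier of 15.1 kcal/mol in the gas phase.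

B: Acetonitrile raises the barrier by 0.8 kcal/mol in the conductor-like model and raises it by 0.6 kcal/mol in SMD.

A: Toluene raises the barrier by 0.4 kcal/mol in the conductor-like model and leaves it unchanged to the tenth of a kcal/mol in SMD: both count as about the same as in the gas phase.

B: In the conductor-like model the barrier comes out about the same in acetonitrile and in toluene: 0.4 kcal/mol apart.

A: The charges are IAO charges.

B: The labelled atoms as drawn are the diene carbons C3, C2, C7 and C6 and the alkene carbons C9 and C1; at them C6-C1 and C3-C9 form, C7-C2 rises to a double bond, and C6-C7, C2-C3 and C1-C9 drop to single bonds.

A: The labelled atoms bear about as much charge, whatever its sign, at the transition state as at the reactant end of the path.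

B: Take 100 steps computed alike whose labelled atoms bear about as much charge, signs aside, at the transition state: acetonitrile in the conductor-like model lowers the barrier in 46 of them, leaves it about the same in 36 and raises it in 18; this step is among the 18 with the higher barrier; in SMD acetonitrile raises this step's barrier.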